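In `F[C:8]1=[CH:3][C@@H:7]([SiH3:2])[CH:9]=[CH:6]1>>F[C:8]1=[CH:6][C@H:9]([SiH3:2])[CH:7]=[CH:3]1` two bonds to silicon have to change: Si2-C9 has to be made and Si2-C7 has to be broken. As drawn, from left to right, this step is a [1,5]-sigmatropic shift of a silyl group around a cyclopentadiene ring. The reactant, `F[C:8]1=[CH:3][C@@H:7]([SiH3:2])[CH:9]=[CH:6]1`, is a cyclopentadiene ring of five carbons, C8, C3, C7, C9 and C6, with a fluorine on C8 and a silyl group on C7. C7 is the one ring carbon without a double bond; it bears a hydrogen and Si2, and it is bonded to C3 and to C9. Si2 bears three hydrogens on both sides of the arrow. C3, C9 and C6 bear one hydrogen each, and C8 bears the fluorine alone. The double bonds of the reactant are C8-C3 and C9-C6, and these two are joined through the single bond C6-C8. C9, the atom that receives silicon, is a direct neighbour of C7, and the single bond between these two atoms stands in both structures. At C9 the new bond to silicon joins the hydrogen that the atom already bears, and C9-C6 drops to a single bond. On the other side of the ring, C7-C3 rises to a double bond. At the fluorine-bearing carbon, C8-C3 drops to a single bond and C6-C8 rises to a double bond. The product, `F[C:8]1=[CH:6][C@H:9]([SiH3:2])[CH:7]=[CH:3]1`, has its new double bonds at C7-C3 and C6-C8, and its saturated ring carbon is C9, bearing the silyl group and a hydrogen. Read as plain structures, reactant and product share one connectivity and carry opposite marks at the stereocentre: the two are mirror images. Both barriers are electronic energies in the gas phase, counted from the reactant at its lowest located minimum, on geometries from B3LYP-D3(BJ)/def2-SVP. The barrier of this step: 14.9 kcal/mol at B3LYP-D3(BJ)/def2-SVP; 14.8 kcal/mol at B3LYP-D3(BJ)/def2-TZVP; the move, -0.1 kcal/mol. Of its class 212 steps are computed alike: for them that move has a median of -0.1 kcal/mol, and eight of ten lie between -0.5 kcal/mol and +0.3 kcal/mol: this step lies inside that span. A small median move, -0.1 kcal/mol: on a next step of this class computed alike allow for 0.4 kcal/mol around the barrier at B3LYP-D3(BJ)/def2-SVP with the median added: so near the sum came to the barrier at B3LYP-D3(BJ)/def2-TZVP in eight of ten or more of these steps. On this step itself 14.9 kcal/mol with the median added gives 14.8 kcal/mol, 0.0 kcal/mol from the 14.8 kcal/mol at B3LYP-D3(BJ)/def2-TZVP: within that allowance.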